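Which bonds have to be made and broken in `[H]/N=[C:5](\[C:3](C)=[C:1](C)C)[NH:2]C>>[H]/N=[C:5]1\[C-:3](C)[C:1](C)(C)[N@H+:2]1C`: is N2-C1 the one to make, and what becomes of C3-C1? In this step a carbon-nitrogen bond forms and a carbon-carbon double bond becomes a single bond; the steps of its class, steps that start from one molecule, taken from a public data set and computed anew, all share this pattern of bonds between the same elements. For the class it counts which bonds change and which of them share an atom, nothing else in the molecule; no member has more than 10 non-hydrogen atoms.

What is the reactant? It is an open-chain amidine with an alkene attached to its central carbon. C5 is that central carbon, and three partners surround it: an imine nitrogen carrying one hydrogen, drawn with a double bond to C5; the amine nitrogen N2; and the alkene carbon C3. N2 bears one hydrogen and one methyl group. C3 bears one methyl group, and C1 bears two, which leaves all four positions of the alkene substituted.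

Where does N2 find C1? Follow the chain: N2 is attached to C5, C5 to C3 and C3 to C1, so N2 and C1 stand at the two ends of a chain of four atoms. You have your answer to the opening question: N2-C1 forms, and C3-C1 drops to a single bond.

What is new in the product? N2-C1 closes a ring of N2, C1, C3 and C5. N2 now bears four bonds, to its hydrogen, its methyl group, C5 and C1, and carries a formal positive charge. C3 carries a formal negative charge beside its methyl group. C1 is a saturated carbon with its two methyl groups, N2 and C3.

Measured from the minimum at the reactant end of the path, the two barriers share one level, B3LYP-D3(BJ)/def2-SVP, which also gave geometries and harmonic frequencies; the gas counts as ideal, 1 atm, 298.15 K; in this class one molecule passes through the saddle point. To reach a free energy of activation the electronic barrier is corrected for zero-point energy, for thermal enthalpy and, through minus the temperature times its change, for entropy. For this step the calculation gives 55.9 kcal/mol in electronic energy and 56.4 kcal/mol in free energy: its correction is +0.5 kcal/mol. 77 of this class's steps give a median correction of -1.3 kcal/mol; their middle four fifths span -2.6 kcal/mol to 0.0 kcal/mol; the step told here lies over that range. Taking 1.3 kcal/mol off the electronic barrier of each of these steps gave the one in free energy to within 1.3 kcal/mol in at least four cases in five: the margin to keep. Here: 54.6 kcal/mol with the median correction, 56.4 kcal/mol by the calculation: 1.8 kcal/mol apart, outside the margin.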